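`COC(=O)c1ccc([C:9]([S:6][CH2:7][CH:4]=[CH2:2])=[CH2:3])cc1`

Take nothing on trust, and begin with the drawing. C9 bears three things: S6, a double bond to the methylene C3, and a benzene ring whose para position holds a methyl ester group. S6 bears the allyl chain, with the methylene C7 next to sulfur, then C4, then the terminal methylene C2. The step as drawn is `COC(=O)c1ccc([C:9]([S:6][CH2:7][CH:4]=[CH2:2])=[CH2:3])cc1>>COC(=O)c1ccc([C:9](=[S:6])[CH2:3][CH2:2][CH:4]=[CH2:7])cc1`. As drawn, from left to right, this step is a Claisen-type [3,3]-sigmatropic rearrangement of an allyl vinyl or allyl aryl ether, sulfide or amine.

Read from the two sides, C3-C2 forms and S6-C7 breaks. C9-S6 rises to a double bond, and C3-C9 drops to a single bond. C7-C4 rises to a double bond, and C4-C2 drops to a single bond. The reacting atoms form a ring of six atoms, a boat at the saddle point.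

What might one wager from the structures alone? The forecaster reasoned that sulfur would form long, weak bonds to carbon. It expected S6-C7 to stretch readily and to change before C3-C2. The forecaster thought this easy stretching would keep the barrier down, and it thought the boat would push the barrier up somewhat. It judged that the reaction would release a limited amount of energy, so that the transition state would sit near the middle of the path. It pictured a single transition state with no intermediate on the way.

Each of those claims deserves testing atom by atom. The terms come first: energies are given in electronic energy at B3LYP-D3(BJ)/def2-SVP in the gas phase, unless something else is named, and a barrier is counted from the minimum at the reactant end of the path. By bond order is meant the Wiberg bond order in the IAO basis.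

How far apart do C3 and C2 stand, and how much of S6-C7 is there? At 1% of the stretch of the path in which the bonds change the electronic energy at B3LYP-D3(BJ)/def2-SVP in the gas phase is 8.7 kcal/mol above the minimum at the reactant end of the path, with C3-C2 at 2.84 Å (bond order 0.03), S6-C7 at 1.93 Å (0.88).

Where on that stretch does the saddle point lie? The transition state comes at 51% of the stretch of the path in which the bonds change. The blind forecast that the transition state would be central holds: judged by how far the bond changes have come at the transition state, 48% on average (under 40% early, over 60% late), the transition state is central; the per cent of the stretch says where it lies on the way, which is another measure.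

Do S6-C7 and C3-C2 move in step, or does one run ahead? S6-C7 reaches half of its change at 47% of the stretch of the path in which the bonds change, and C3-C2 reaches half of its change at 58% of that stretch. The blind forecast that S6-C7 would change before C3-C2 along the path has the numbers leaning for it: they put S6-C7 ahead, though not by enough on every measure for a firm call.

And how high is the saddle point? The calculation finds a barrier in electronic energy above the minimum at the reactant end of the path at ωB97M-V/def2-TZVP//B3LYP-D3(BJ)/def2-SVP in the gas phase that comes to 30.2 kcal/mol. Beside it stands a barrier in electronic energy above the minimum at the reactant end of the path at B3LYP-D3(BJ)/def2-SVP in the gas phase that comes to 22.3 kcal/mol. The blind forecast of 24.0 kcal/mol for the barrier in electronic energy above the minimum at the reactant end of the path at B3LYP-D3(BJ)/def2-SVP in the gas phase was 1.7 kcal/mol too high, which counts as a hit.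

What do C3-C2 and S6-C7 show beyond the saddle point? At 77% of the stretch of the path in which the bonds change the electronic energy at B3LYP-D3(BJ)/def2-SVP in the gas phase is 13.9 kcal/mol above the minimum at the reactant end of the path, with C3-C2 at 1.83 Å (bond order 0.78), S6-C7 at 2.60 Å (0.15). At 77% of that stretch the path is not yet at its end: the energy there lies 19.8 kcal/mol above the minimum at the product end of the path. The calculation gives a reaction energy of -5.9 kcal/mol in electronic energy between the minima at the two ends of the path at B3LYP-D3(BJ)/def2-SVP in the gas phase.

How many stages does the path run in? The blind forecast that the path would run in one stage holds: the path runs in one stage.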